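I write the step down before anything else: `Clc1ccc([N:9]=[N+:8]=[N-:3])cc1.FC(F)(F)OC[C:2]#[CH:1]>>FC(F)(F)OC[c:2]1[n:3][n:8][n:9](-c2ccc(Cl)cc2)[cH:1]1`. Two bonds have to be made: N9-C1 and N3-C2. N9 carries the chlorophenyl ring and N3 is the terminal nitrogen of the azide. C1 is the alkyne carbon with the hydrogen. C2 is the alkyne carbon with the methylene group and its trifluoromethoxy group. I see no bond that breaks outright. C1-C2 is a triple bond on the left and a ring bond on the right. N8-N3 and N8-N9 also become ring bonds. The product holds a five-membered ring.

The step drawn here, read from left to right, is a 1,3-dipolar cycloaddition of an azide to an alkyne.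

So one saddle point lies between these ends. How high is it? Which number do I call its barrier? Does that number move with the kind of energy, with the level, with the solvent?

I fix my terms now: here the level is ωB97M-V/def2-TZVP//B3LYP-D3(BJ)/def2-SVP in the gas phase, energies are told in electronic energy and a barrier is measured from the separated molecules, save where something else is named. The computed saddle point carries an 18.0 kcal/mol barrier at ωB97M-V/def2-TZVP//B3LYP-D3(BJ)/def2-SVP in the gas phase, in electronic energy, above the separated molecules.

Now I go through the kinds of energy, one at a time. Zero-point energy is the vibrational energy that a molecule keeps even at absolute zero. With that term I write down an 18.5 kcal/mol barrier at ωB97M-V/def2-TZVP//B3LYP-D3(BJ)/def2-SVP in the gas phase, in electronic energy with zero-point energy, above the separated molecules. One term on, I note an 18.3 kcal/mol barrier at ωB97M-V/def2-TZVP//B3LYP-D3(BJ)/def2-SVP in the gas phase, in enthalpy, above the separated molecules. The next entry on my pad is a 29.9 kcal/mol barrier at ωB97M-V/def2-TZVP//B3LYP-D3(BJ)/def2-SVP in the gas phase, in free energy (harmonic, 1 atm), above the separated molecules. Treating the low modes differently, I get a 31.9 kcal/mol barrier at ωB97M-V/def2-TZVP//B3LYP-D3(BJ)/def2-SVP in the gas phase, in free energy (low modes after Grimme, 1 atm), above the separated molecules. Then I change the standard state and note a 28.0 kcal/mol barrier at ωB97M-V/def2-TZVP//B3LYP-D3(BJ)/def2-SVP in the gas phase, in free energy (harmonic, 1 M), above the separated molecules. Both changes at once leave me with a 30.0 kcal/mol barrier at ωB97M-V/def2-TZVP//B3LYP-D3(BJ)/def2-SVP in the gas phase, in free energy (low modes after Grimme, 1 M), above the separated molecules.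

I keep the geometries and change the method. Side by side, the barrier in electronic energy above the separated molecules in the gas phase, always with the saddle point and the minima on both sides as optimised at B3LYP-D3(BJ)/def2-SVP, comes to 12.2 kcal/mol at B3LYP-D3(BJ)/def2-SVP, 16.4 kcal/mol at M06-2X/6-31G(d), 12.2 kcal/mol at PBE0-D3(BJ)/def2-SVP, 15.0 kcal/mol at PBE0-D3(BJ)/def2-TZVP and 18.0 kcal/mol at ωB97M-V/def2-TZVP. I take each against the geometry's own level. With B3LYP-D3(BJ)/def2-SVP as the reference, M06-2X/6-31G(d)//B3LYP-D3(BJ)/def2-SVP gives a barrier, counted from the separated molecules, that is 4.2 kcal/mol higher, in electronic energy in the gas phase. Next, from B3LYP-D3(BJ)/def2-SVP to PBE0-D3(BJ)/def2-SVP//B3LYP-D3(BJ)/def2-SVP the barrier, counted from the separated molecules, moves by 0.0 kcal/mol: the two values count as about the same; both barriers are in electronic energy in the gas phase. Then, with B3LYP-D3(BJ)/def2-SVP as the reference, PBE0-D3(BJ)/def2-TZVP//B3LYP-D3(BJ)/def2-SVP gives a barrier, counted from the separated molecules, that is 2.8 kcal/mol higher, in electronic energy in the gas phase.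

I turn to solvent last, one solvent at a time. The barrier, counted from the separated molecules, rises by 2.0 kcal/mol on the way from the gas phase into a conductor-like polarizable continuum model of acetonitrile, at B3LYP-D3(BJ)/def2-SVP, in electronic energy. With its second model, the barrier, counted from the separated molecules, moves by 0.6 kcal/mol on the way from the gas phase into the SMD (solvation model based on density) continuum model of acetonitrile, at B3LYP-D3(BJ)/def2-SVP, in electronic energy: the two values count as about the same. Then the other solvent. The barrier, counted from the separated molecules, rises by 1.1 kcal/mol on the way from the gas phase into a conductor-like polarizable continuum model of toluene, at B3LYP-D3(BJ)/def2-SVP, in electronic energy. With its second model, the barrier, counted from the separated molecules, moves by 0.4 kcal/mol on the way from the gas phase into the SMD (solvation model based on density) continuum model of toluene, at B3LYP-D3(BJ)/def2-SVP, in electronic energy: the two values count as about the same.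

Where does the step lead? I find a -69.1 kcal/mol reaction energy at B3LYP-D3(BJ)/def2-SVP in the gas phase, in electronic energy, between the minima at the two ends of the path. I end on a -71.0 kcal/mol reaction energy at ωB97M-V/def2-TZVP//B3LYP-D3(BJ)/def2-SVP in the gas phase, in electronic energy, between the minima at the two ends of the path.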